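`[H]/N=[C:4](\N)[N:7](N)[CH2:8][NH:3]O`

Four atoms make up the ring at the saddle point: N3, C4, N7 and C8. The step as drawn is `[H]/N=[C:4](\N)[N:7](N)[CH2:8][NH:3]O>>N[N:7]=[CH2:8].[H]/N=[C:4](\N)[NH:3]O`.

I read the reactant atom by atom. C4 carries a doubly bonded nitrogen, an amino group and N7. N7 carries an amino group of its own and is joined to C8. C8 is a methylene carbon that links N7 to N3. N3 carries the hydroxy group. Now the products. One holds C8 and N7. The other holds C4 and N3. That fixes the bond changes. N3-C4 forms. N7-C4 breaks. C8-N3 breaks. C8-N7 rises to a double bond. So one molecule becomes two. N3 ends up on C4, in the place that N7 held.

Now the levels. I take the saddle point and the minima on both sides as optimised at B3LYP-D3(BJ)/def2-SVP. Every other level is a single point on those geometries. I have three questions. How high is the barrier at the geometry's own level? What do M06-2X/def2-TZVP and ωB97M-V/def2-TZVP give for this same saddle point? How far does each of them stand from the geometry's own level?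

I fix the convention now: what follows is electronic energy at B3LYP-D3(BJ)/def2-SVP in the gas phase wherever nothing else is named, with each barrier counted from the minimum at the reactant end of the path. I begin with the geometry's own level, and the calculation finds a barrier of 54.7 kcal/mol in electronic energy above the minimum at the reactant end of the path at B3LYP-D3(BJ)/def2-SVP in the gas phase. I write that down and take the single points in the order of my question. The first one brings a barrier of 57.2 kcal/mol in electronic energy above the minimum at the reactant end of the path at M06-2X/def2-TZVP//B3LYP-D3(BJ)/def2-SVP in the gas phase. The second one brings a barrier of 56.1 kcal/mol in electronic energy above the minimum at the reactant end of the path at ωB97M-V/def2-TZVP//B3LYP-D3(BJ)/def2-SVP in the gas phase.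

Now the other end of the path, with the two products. I keep the same order of levels. The path ends with a 4.8 kcal/mol reaction energy in electronic energy between the minima at the two ends of the path at B3LYP-D3(BJ)/def2-SVP in the gas phase. The first single point brings a 6.9 kcal/mol reaction energy in electronic energy between the minima at the two ends of the path at M06-2X/def2-TZVP//B3LYP-D3(BJ)/def2-SVP in the gas phase. The second one brings a 6.9 kcal/mol reaction energy in electronic energy between the minima at the two ends of the path at ωB97M-V/def2-TZVP//B3LYP-D3(BJ)/def2-SVP in the gas phase.

That leaves my third question, and I return to the barrier for it. Going from B3LYP-D3(BJ)/def2-SVP to M06-2X/def2-TZVP//B3LYP-D3(BJ)/def2-SVP, in electronic energy in the gas phase, raises the barrier, counted from the minimum at the reactant end of the path, by 2.6 kcal/mol. And for the other single point, going from B3LYP-D3(BJ)/def2-SVP to ωB97M-V/def2-TZVP//B3LYP-D3(BJ)/def2-SVP, in electronic energy in the gas phase, raises the barrier, counted from the minimum at the reactant end of the path, by 1.4 kcal/mol.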